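Here is today's step: `C=[C:3]([C:9]#N)/[CH:5]=[N:2]/N>>C=[C:3]=[CH:5][N:2](N)[C:9]#N`. Look at what sits on the reacting atoms. On the left, C3 carries the cyano group, whose carbon is C9, and a methylene end, and C3 is joined to C5. C5 is double-bonded to N2, and N2 carries an amino group. On the right, the cyano group stands on N2, the amino group is still there, and C3 has double bonds to the methylene carbon and to C5. So you can read off what must happen: N2-C9 forms, C3-C9 breaks, C3-C5 rises to a double bond, and C5-N2 drops to a single bond. The cyano group travels across the chain of C3, C5 and N2, and the reacting atoms form a ring of four atoms at the transition state.

What would you expect from the structures alone? The forecaster reasoned that the lone pair of N2 would reach toward the electrophilic C9 at the opening of the path. It expected N2-C9 to be well developed while C3-C9 had only started to stretch, and it expected C3-C9 to give way in a second stage as the allene formed. It pictured a single transition state on a path of two stages. The forecaster judged the height of the barrier from an uphill four-centre shift with small substituents. It reasoned that the breaking of C3-C9 would be the slow part, and that the transition state should lie late because the step should be uphill.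

Now to the calculation, with two conventions for you. Barriers are counted from the minimum at the reactant end of the path; unless something else is named they are given in electronic energy, in the gas phase, at B3LYP-D3(BJ)/def2-SVP. Charges are IAO charges and bond orders are Wiberg bond orders in the IAO basis.

Where do N2-C9 and C3-C9 stand on the climb? 49% into the stretch of the path in which the bonds change, the electronic energy at B3LYP-D3(BJ)/def2-SVP in the gas phase stands at 72.6 kcal/mol above the minimum at the reactant end of the path; N2-C9 is 1.61 Å long (bond order 0.63), C3-C9 is 1.71 Å long (0.76).

Where does the transition state lie? The transition state comes at 66% of the stretch of the path in which the bonds change. For the top of the climb, the computed path shows a barrier of 79.7 kcal/mol in electronic energy above the minimum at the reactant end of the path at B3LYP-D3(BJ)/def2-SVP in the gas phase. Right beside it stands a barrier of 83.3 kcal/mol in electronic energy above the minimum at the reactant end of the path at ωB97M-V/def2-TZVP//B3LYP-D3(BJ)/def2-SVP in the gas phase. On the height, the blind forecast of 39.0 kcal/mol for the barrier in electronic energy above the minimum at the reactant end of the path at B3LYP-D3(BJ)/def2-SVP in the gas phase lies 40.7 kcal/mol under the calculated value. As to where the saddle point falls, the blind forecast that the transition state would be late holds: judged by how far the bond changes have come, the transition state is late.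

Do the bonds change in stages? The forecast that the path would run in two stages does not hold: along the path the bonds change in one stage.

Where does each bond reach the middle of its change? N2-C9 reaches half of its change at 46% of the stretch of the path in which the bonds change, and C3-C9 reaches half of its change at 63% of that stretch. The sequence comes next: the blind forecast that N2-C9 would change before C3-C9 along the path has the numbers leaning in its favour: they put N2-C9 ahead, though not by enough on every measure for a firm call.

Now look once more at N2-C9 and C3-C9. 100% into the stretch of the path in which the bonds change, the electronic energy at B3LYP-D3(BJ)/def2-SVP in the gas phase stands at 57.9 kcal/mol above the minimum at the reactant end of the path; N2-C9 is 1.37 Å long (bond order 1.11), C3-C9 is 2.28 Å long (0.07).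

The point at 100% of that stretch is not the path's end: its energy stands 22.2 kcal/mol above the minimum at the product end of the path. The calculation gives a reaction energy of 35.7 kcal/mol in electronic energy between the minima at the two ends of the path at B3LYP-D3(BJ)/def2-SVP in the gas phase.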